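A: The forecaster's first thought went to the drawing itself: `C[C:6]1=[CH:10][CH2:1][CH:8]=[C:5](c2cccc(C#N)c2)[CH2:11]1>>C[c:6]1[cH:10][cH:1][cH:8][c:5](-c2cccc(C#N)c2)[cH:11]1.[H][H]`.

B: As drawn, from left to right, this step is a loss of dihydrogen from a cyclohexa-1,4-diene to an arene.

A: Take the ring first. It has six members, and C1 and C11 stand opposite each other in it. Each of these two carbons carries two hydrogens, and the step takes H1 from C1 and H11 from C11. The methyl group stands on C6, and the aryl group stands on C5. That aryl ring holds a cyano group in its meta position.

B: Which bonds are drawn as changing?

A: H1-C1 breaks, C11-H11 breaks, and H1-H11 forms. The two departing hydrogens leave as `[H][H]`, and the ring remains as part of `Cc1cccc(-c2cccc(C#N)c2)c1`. Both the methyl group and the aryl group stay on their carbons.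

B: How did the forecaster picture the departure of the two hydrogens?

A: The forecaster pictured both hydrogens leaving at once through a cyclic transition state.

B: What did that mean for the height of the barrier?

A: The forecaster reasoned that the transition state would carry two partly broken bonds to carbon. It reasoned that a forming bond between the hydrogens would stand beside them. The forecaster concluded that this burden would give the step its barrier.

B: Did the substituents enter that estimate?

A: The forecaster judged that the methyl and aryl groups would slightly stabilise the delocalised transition state. It expected the cyano group to be too remote to matter much.

B: And the shape of the transition state?

A: The forecaster argued that H1-H11 would have to be substantially developed there. It expected H1-C1 to be clearly stretched at the same point. The forecaster judged that this geometry would be central.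

B: Then let us turn to the calculation. What are the terms?

A: The level is B3LYP-D3(BJ)/def2-SVP in the gas phase and the energies are given in electronic energy, unless something else is named; a barrier is counted from the reactant at its lowest located minimum.

B: How high is the climb?

A: The calculation gives a barrier in electronic energy above the reactant at its lowest located minimum at B3LYP-D3(BJ)/def2-SVP in the gas phase that comes to 46.5 kcal/mol. The blind forecast of 42.0 kcal/mol for the barrier in electronic energy above the reactant at its lowest located minimum at B3LYP-D3(BJ)/def2-SVP in the gas phase lies 4.5 kcal/mol under the calculated value.

B: Now the geometry. What about the bond between the two hydrogens?

A: The finished molecule has H1-H11 measuring 0.76 Å at the product end of the path. The optimised saddle point has H1-H11 measuring 1.03 Å at the transition state. The forecast of 1.02 Å for H1-H11 is 0.01 Å shorter than the calculated value and counts as a hit.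

B: And the bond from H1 to its carbon?

A: The starting molecule has H1-C1 measuring 1.11 Å at the reactant end of the path. The saddle point shows H1-C1 measuring 1.51 Å at the transition state. The forecast of 1.48 Å for H1-C1 is 0.03 Å shorter than the calculated value and counts as a hit.

B: What of the other carbon?

A: The starting molecule has C11-H11 measuring 1.11 Å at the reactant end of the path, and the saddle point shows C11-H11 measuring 1.50 Å at the transition state. H1-C1 at the transition state, 1.51 Å, and C11-H11, 1.50 Å, are about the same.

B: Can we see the same structure through its bond orders?

A: The bond orders are of Wiberg's kind, in the IAO basis and the charges are IAO charges. The three drawn changes stand at a bond order of 0.43 for H1-H11 at the transition state, a bond order of 0.45 for H1-C1 and a bond order of 0.46 for C11-H11. Around C1 the ring shows a bond order of 1.19 for C1-C10 and a bond order of 1.20 for C1-C8. Around C11 it shows a bond order of 1.17 for C6-C11 and a bond order of 1.16 for C11-C5. The two bonds drawn double in the starting ring show a bond order of 1.67 for C10-C6 and a bond order of 1.62 for C5-C8.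

B: What do the four atoms at the reacting centre carry?

A: H1 has a charge of 0.14 e on H1 at the reactant end of the path, then a charge of 0.03 e on H1 at the transition state. H11 has a charge of 0.13 e on H11 at the reactant end of the path, then a charge of 0.03 e on H11 at the transition state. C1 has a charge of -0.24 e on C1 at the reactant end of the path, then a charge of -0.15 e on C1 at the transition state. C11 has a charge of -0.25 e on C11 at the reactant end of the path, then a charge of -0.16 e on C11 at the transition state.

B: How far has each drawn bond come?

A: H1-H11 has covered 43% of the way to its product bond order. H1-C1 has covered 51% of the way to its product bond order, and C11-H11 has covered 50% of the way to its product bond order. At the transition state, H1-C1 and C11-H11 are about equally far along.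

B: What does the whole path look like?

A: The path has a single stage, and along the path H1-C1 and C11-H11 change together.

B: Where on that path does the transition state stand?

A: The three forming and breaking bonds have made 48% of their change in bond order on average at the transition state. The blind forecast that the transition state would be central holds: this is a central transition state.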